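Two bonds change in this step, `C1C[N:2](Cc2ccccc2)CCC=1c1c[nH]c2ccc(cc21)OC(C)C.C[CH2:1][Br:9]>>CC(C)Oc1ccc2[nH]cc(C3=CC[N@@+:2](Cc4ccccc4)([CH2:1]C)CC3)c2c1.[Br-:9]`: N2-C1 forms and C1-Br9 breaks.

In kind, the step is a halide displacement at carbon by a tertiary amine.

N2 is the ring nitrogen of the substrate and bears a benzyl group; C1 is the methylene carbon of the bromoethane, joined to Br9. In the product N2 has four bonds to carbon and a formal positive charge, and Br9 stands alone as bromide. How high is the saddle point between these two sides? And is that height one number or several?

Take the height first, in its plainest form. Gas-phase electronic energy is meant, counted from the separated molecules, except where stated. The neural network potential OrbMol v2 provided the coordinates and energies. For this step the calculation arrives at a barrier of 22.3 kcal/mol above the separated molecules, in electronic energy. One initial conformer underlies the barrier.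

What becomes of that number when the kind of energy changes? The barrier measured from the separated molecules rises by 14.2 kcal/mol once free energy (low modes after Grimme, 1 atm and 298 K) is used instead of electronic energy. The step then has a barrier of 36.5 kcal/mol above the separate molecules, in free energy. The treatment of low modes after Grimme places the entropy of each vibration between that of a harmonic oscillator and that of a free rotor, closer to the rotor the softer the vibration, while zero-point energy and enthalpy stay harmonic.

From where is the barrier counted? Two partners offer two zeros: the molecules apart from each other, or the pair of them in contact as one unit. Counting from the complex of the two partners instead of the separate molecules adds 5.2 kcal/mol to the electronic barrier. The step now shows a barrier of 27.5 kcal/mol above the partners' complex, in electronic energy. The same saddle point comes out with a barrier of 29.1 kcal/mol above the two partners' complex, in free energy. The potential was trained to match ωB97M-V with def2-TZVPD.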